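`Fc1cc(F)cc([C:2]#[C:5][CH2:3][B:7]2OCCO2)c1.[CH2:1]=[O:4]`

Take C2-C1, B7-O4 and C3-B7, the three bonds that are made or broken in this step: `Fc1cc(F)cc([C:2]#[C:5][CH2:3][B:7]2OCCO2)c1.[CH2:1]=[O:4]>>Fc1cc(F)cc([C:2](=[C:5]=[CH2:3])[CH2:1][O:4][B:7]2OCCO2)c1`. As drawn, from left to right, this step is a propargylboration of an aldehyde, in which the far end of the triple bond takes the carbonyl carbon over a ring of six. What do you have on the left? One molecule, `Fc1cc(F)cc([C:2]#[C:5][CH2:3][B:7]2OCCO2)c1`, is an alkyne, with C2 and C5 sharing the triple bond. C2 carries a phenyl ring with a fluorine at each meta position, and C5 carries the methylene carbon C3, which is bonded to the boron B7. That boron belongs to a five-membered ring closed by two oxygens and a two-carbon bridge. The other molecule, `[CH2:1]=[O:4]`, is formaldehyde, with C1 doubly bonded to O4 and two hydrogens on C1. And on the right? You find one molecule, `[CH2:3]=[C:5]=[C:2]([CH2:1][O:4][B:7]1OCCO1)c1cc(F)cc(F)c1`. Which bonds are new there? C2-C1 forms, joining the carbonyl carbon to the end of the old triple bond that carries the phenyl ring. B7-O4 forms as well, and C3-B7 is lost, which leaves C3 with no boron on it. What has become of the bonds between the remaining neighbours? C1-O4 drops to a single bond, and C1 is now a methylene group between C2 and O4. C5-C3 rises to a double bond, and C2-C5 is double on the right, where it was triple on the left. C5 now stands between two double bonds: the chain C2, C5, C3 is an allene, ending in the methylene carbon C3. B7 has three oxygens around it, O4 and the two of its ring.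

Reaction energies are differences between the separate, relaxed molecules of the two sides; all energies are electronic energies in the gas phase; one set of geometries, optimised at B3LYP-D3(BJ)/def2-SVP, serves both levels. At B3LYP-D3(BJ)/def2-SVP this step's reaction energy is -48.9 kcal/mol; at ωB97M-V/def2-TZVP it is -45.9 kcal/mol, a shift of +3.0 kcal/mol. Within the class, over 48 counted steps, the shift has its median at +3.6 kcal/mol; +2.8 kcal/mol to +4.7 kcal/mol holds eight of ten; this step is among those counted and lies inside that span. On a further step of the class, add 3.6 kcal/mol to the value at B3LYP-D3(BJ)/def2-SVP, and the result estimates that step's reaction energy at ωB97M-V/def2-TZVP, usually to within 1.1 kcal/mol, as far as that span reaches from the median; what the margin covers is the shift's spread among the counted steps, not the error of either level. Worked on this step, -48.9 kcal/mol plus 3.6 kcal/mol makes -45.3 kcal/mol, against -45.9 kcal/mol at ωB97M-V/def2-TZVP; the two values lie 0.6 kcal/mol apart, inside the margin; without the median shift the two values lie 3.0 kcal/mol apart.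

How often such an estimate holds was counted on some computed cases of the class; for further cases it may hold less often.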